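`[N-:9]=[N+:1]=[O:3].COC(=O)[C:8](CO)=[CH2:7]`

On C8 of the alkene `COC(=O)[C:8](CO)=[CH2:7]` sit two groups, a methyl ester attached through its carbonyl carbon and a hydroxymethyl group, and C8 carries no hydrogen. C7, its partner in the double bond, is a methylene end with two hydrogens. The other molecule, `[N-:9]=[N+:1]=[O:3]`, is a chain of three atoms: O3 at one end, N1 in the middle with a positive formal charge, and N9 at the other end with a negative formal charge. The reaction as drawn is `[N-:9]=[N+:1]=[O:3].COC(=O)[C:8](CO)=[CH2:7]>>COC(=O)[C@@:8]1(CO)[O:3][N:1]=[N:9][CH2:7]1`. The step drawn here, read from left to right, is a 1,3-dipolar cycloaddition of nitrous oxide to an alkene.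

Two bonds form, each joining one end of that three-atom chain to one alkene carbon. O3 forms a new bond to C8, the carbon that bears the ester and hydroxymethyl groups, and N9 forms a new bond to C7, the methylene end. C8-C7 drops to a single bond, and O3-N1 drops to a single bond as well. The two nitrogen atoms are drawn with a double bond between them on both sides of the arrow. The carbonyl group, the methoxy oxygen of the ester and the hydroxyl group stand in the product as they stand in the alkene, outside the bond changes. The product `COC(=O)[C@@:8]1(CO)[O:3][N:1]=[N:9][CH2:7]1` is a neutral five-membered ring of O3, N1, N9, C7 and C8. C8 now bears four different substituents, O3, C7, the ester and the hydroxymethyl group, and is drawn with a defined configuration, while C7 now bears N9, C8 and its two hydrogens.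

On geometries from B3LYP-D3(BJ)/def2-SVP throughout: electronic energies in the gas phase, with barriers from the separated molecules. At B3LYP-D3(BJ)/def2-SVP this step's barrier is 22.4 kcal/mol, at B3LYP-D3(BJ)/def2-TZVP 26.0 kcal/mol: a move by +3.6 kcal/mol. The class's own record, 75 steps computed alike: a median move of +3.5 kcal/mol, eight of ten from +3.0 kcal/mol to +4.0 kcal/mol: this step lies inside that span. Add the class's median to a barrier at B3LYP-D3(BJ)/def2-SVP: in eight of ten or more of these steps the sum lay within 0.5 kcal/mol of the barrier at B3LYP-D3(BJ)/def2-TZVP; on a next step of the class allow for as much. For this step too the sum came within the allowance: 25.9 kcal/mol, 0.1 kcal/mol from its barrier at B3LYP-D3(BJ)/def2-TZVP.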